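`C/[N:2]=[CH:9]\[C@@:5](C)(O)[NH2:6]>>C[N:2]1[C@H:9]([NH2:6])[C@:5]1(C)O` is the first reaction. Two bonds form and one breaks. N6-C9 forms. C5-N2 forms. C5-N6 breaks. C9-N2 drops to a single bond. `CC[N:11]1[C@H](C)[CH2:1]1>>CC[NH+:11]1[C@H](C)[CH-:1]1` is the second reaction. One bond forms and one breaks, and both run to the same hydrogen. N11-H1 forms. C1-H1 breaks.

Now the molecules, for my own later reading. The first reaction starts from `C/[N:2]=[CH:9]\[C@@:5](C)(O)[NH2:6]`, an open chain. N2 carries a methyl group and is double-bonded to C9, an imine carbon with one hydrogen. C9 is single-bonded to C5. C5 has four partners: C9, a methyl group, a hydroxyl group and the amino group N6. The product is `C[N:2]1[C@H:9]([NH2:6])[C@:5]1(C)O`. N2, C9 and C5 now make a three-membered ring. N2 keeps its methyl group. C5 keeps its methyl and hydroxyl groups and has swapped N6 for N2. C9 keeps its hydrogen and now holds the amino group N6. Put in words, the amino group has moved over by one carbon, from C5 to C9, and the imine nitrogen has closed onto the carbon that the amino group left. The double bond of the start is gone, and every bond in the product is drawn single. N6 keeps both of its hydrogens, and the hydroxyl hydrogen stays on oxygen. At the saddle point the reacting atoms form a ring of four: N2, C9, N6, C5.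

The second reaction starts from `CC[N:11]1[C@H](C)[CH2:1]1`, which has its three-membered ring from the outset: N11, C1 and a third ring carbon that carries a methyl group and one hydrogen. N11 bears an ethyl group. C1 is a methylene carbon with two hydrogens, one of them H1. In the product `CC[NH+:11]1[C@H](C)[CH-:1]1` the former H1 is bonded to N11. N11 then has four bonds and a formal positive charge. C1 is left with one hydrogen, three bonds and a formal negative charge. C1 and N11 are direct neighbours in the ring, and H1 hops from one to the next. The ring, the ethyl group and the methyl group are drawn the same on both sides of the arrow.

Bonds to hydrogen, counted off the starting drawings. In the open-chain imine: three on the methyl group of N2, one on C9, three on the methyl group of C5, one on the hydroxyl oxygen, two on N6, ten altogether. In the ethyl-bearing ring: five on the ethyl group, two on C1, one on the third ring carbon, three on its methyl group, eleven altogether.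

Alike: both reactions involve a three-membered ring of one nitrogen and two carbons, in both the ring nitrogen picks up a new bond, and in both a ring carbon bears a methyl group. Unlike: the first reaction builds the ring, while the second reaction has it on both sides of the arrow. The first reaction has one oxygen and two nitrogens, the second reaction one nitrogen with hydrocarbon groups around it. The first reaction ends free of formal charges, the second reaction ends with a plus and a minus on neighbouring atoms. In the first reaction every changing bond joins carbon and nitrogen; in the second reaction both changing bonds run to one hydrogen.

Reading the changing bonds side by side, in the second reaction a hydrogen is among the atoms whose bonds form or break, in the first reaction none is; both start from one molecule and end as one.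

The level is ωB97M-V/def2-TZVP on geometries from B3LYP-D3(BJ)/def2-SVP in the gas phase throughout; each barrier is counted from the minimum at the reactant end of the path. Temperature 298.15 K; zero-point and thermal terms from a frequency calculation at B3LYP-D3(BJ)/def2-SVP. The barrier of the first reaction, kind by kind, in kcal/mol: 67.5 (electronic energy), 64.9 (with zero-point energy), 64.6 (enthalpy), 65.4 (free energy, harmonic, 1 atm), 65.1 (free energy, low modes after Grimme, 1 M). The barrier of the second reaction, kind by kind, in kcal/mol: 66.4 (electronic energy), 63.1 (with zero-point energy), 63.2 (enthalpy), 63.0 (free energy, harmonic, 1 atm), 63.1 (free energy, low modes after Grimme, 1 M). From 1 atm to 1 M neither free-energy barrier moves: in each reaction one species becomes one saddle point. Apart from the standard state, the last step moves the first reaction's barrier by about -0.3 and the second's by about 0.0 kcal/mol: the low modes' treatment after Grimme.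

Amino shift with ring closure set beside a hydrogen shift on a ring already there: the first reaction's barrier less the second's is +1.1 kcal/mol in electronic energy and +2.0 kcal/mol in free energy (low modes after Grimme, 1 M): the gap moves by no more than 1.0 kcal/mol. The amino shift has company in the calculations: among the 2,894 reactions from one molecule with no hydrogen among the atoms whose bonds form or break, whose changing bonds close a ring of four, the zero-point step has a median of -1.9 and its first and last tenth at -3.3 and -0.8 kcal/mol: the first reaction's, -2.6 kcal/mol, lies between these two tenths. Likewise for the move of H1 from C1 to N11, the second reaction's zero-point step, -3.3 kcal/mol, lies between the first and the last tenth of the 624 reactions from one molecule, where a hydrogen goes from carbon to nitrogen: median -3.9, first and last tenth -4.9 and -3.1 kcal/mol. Back to the pair, carbon-nitrogen bonds on one side and a moving hydrogen on the other: adding zero-point energy moves the second reaction's barrier by -3.3 and the first reaction's by -2.6 kcal/mol: the second reaction's step is the lower by 0.7 kcal/mol. Now bring in the bonds to hydrogen counted off the two starting drawings: the first reaction has ten modes above 2,500 cm-1 in the reactant and ten at the saddle point; the second has eleven and ten; in both the first count equals the number of bonds to hydrogen atoms. Splitting by the stretches of bonds to hydrogen and everything else, the modes above 2,500 cm-1 move the first reaction's barrier by -1.7 and the second's by -4.4 kcal/mol: the second reaction's part is the lower by 2.7 kcal/mol; all other modes together move the first's by -0.9 and the second's by +1.1 kcal/mol. Pair against pairs: as in 79 of 100 pairs of this kind, the reaction with a hydrogen among the atoms whose bonds form or break has the lower zero-point step. The modes above 2,500 cm-1 are the stretches of the bonds to hydrogen; in the second reaction the one such bond that breaks has no stretch of that kind at the saddle point: it has become the motion over the barrier, which carries no zero-point energy: so the second reaction's barrier with zero-point energy falls.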